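`c1csc([C:7]#[N+:3][O-:9])c1.CS(=O)(=O)[C:8](C)=[CH2:2]`

Notes to self: one saddle point, several levels.

One molecule has a thiophene ring, joined through the ring carbon next to sulfur, standing on C7. C7 is linked to N3, which carries the formal plus charge, and N3 to O9, which carries the formal minus charge. In the other molecule, C8 bears a methyl group and a methylsulfonyl group and is double-bonded to C2, a plain methylene end.

The step as drawn: `c1csc([C:7]#[N+:3][O-:9])c1.CS(=O)(=O)[C:8](C)=[CH2:2]>>CS(=O)(=O)[C@:8]1(C)[C:7](c2cccs2)=[N:3][O:9][CH2:2]1`

As drawn, from left to right, this step is a 1,3-dipolar cycloaddition of a nitrile oxide to an alkene.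

Two bonds form, C7-C8 and O9-C2. C8-C2 drops to a single bond. C7-N3, drawn triple on the left, is drawn double on the right. The product has a ring of five atoms: C8, C7, N3, O9 and C2. The methyl and methylsulfonyl groups both stay on C8, and the thiophene ring stays on C7.

The saddle point and the minima on both sides were optimised at B3LYP-D3(BJ)/def2-SVP, and every other level here is a single point on those geometries. What is open: how high is the barrier of this step, how far does the number differ from level to level, and what is the reaction energy at each level?

For these notes, unless something else is named, barriers are counted from the separated molecules and given in electronic energy, in the gas phase, at B3LYP-D3(BJ)/def2-SVP.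

Shifts come before barriers. Start with a new basis set on the geometry's own functional: in electronic energy in the gas phase, the change from B3LYP-D3(BJ)/def2-SVP to B3LYP-D3(BJ)/def2-TZVP//B3LYP-D3(BJ)/def2-SVP raises the barrier, counted from the separated molecules, by 5.8 kcal/mol. Now a second functional, on the geometry's own basis set: in electronic energy in the gas phase, the change from B3LYP-D3(BJ)/def2-SVP to ωB97X-D/def2-SVP//B3LYP-D3(BJ)/def2-SVP raises the barrier, counted from the separated molecules, by 5.3 kcal/mol. That second functional also comes with another basis set: in electronic energy in the gas phase, the change from B3LYP-D3(BJ)/def2-SVP to ωB97X-D/6-311+G(d,p)//B3LYP-D3(BJ)/def2-SVP raises the barrier, counted from the separated molecules, by 8.3 kcal/mol. A third functional closes the series: in electronic energy in the gas phase, the change from B3LYP-D3(BJ)/def2-SVP to ωB97M-V/def2-TZVP//B3LYP-D3(BJ)/def2-SVP raises the barrier, counted from the separated molecules, by 6.9 kcal/mol.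

Now the barriers themselves, in the same order, starting from the geometry's own level. The step has a barrier of 3.8 kcal/mol at B3LYP-D3(BJ)/def2-SVP in the gas phase, in electronic energy, above the separated molecules. Next stands a barrier of 9.6 kcal/mol at B3LYP-D3(BJ)/def2-TZVP//B3LYP-D3(BJ)/def2-SVP in the gas phase, in electronic energy, above the separated molecules. Third in line is a barrier of 9.1 kcal/mol at ωB97X-D/def2-SVP//B3LYP-D3(BJ)/def2-SVP in the gas phase, in electronic energy, above the separated molecules. Then comes a barrier of 12.1 kcal/mol at ωB97X-D/6-311+G(d,p)//B3LYP-D3(BJ)/def2-SVP in the gas phase, in electronic energy, above the separated molecules. The series closes with a barrier of 10.7 kcal/mol at ωB97M-V/def2-TZVP//B3LYP-D3(BJ)/def2-SVP in the gas phase, in electronic energy, above the separated molecules.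

Now the reaction energies, in that same order. The calculation gives a -47.6 kcal/mol reaction energy at B3LYP-D3(BJ)/def2-SVP in the gas phase, in electronic energy, between the separate, relaxed molecules of the two sides. Next stands a -39.8 kcal/mol reaction energy at B3LYP-D3(BJ)/def2-TZVP//B3LYP-D3(BJ)/def2-SVP in the gas phase, in electronic energy, between the separate, relaxed molecules of the two sides. Third in line is a -52.7 kcal/mol reaction energy at ωB97X-D/def2-SVP//B3LYP-D3(BJ)/def2-SVP in the gas phase, in electronic energy, between the separate, relaxed molecules of the two sides. Then comes a -49.2 kcal/mol reaction energy at ωB97X-D/6-311+G(d,p)//B3LYP-D3(BJ)/def2-SVP in the gas phase, in electronic energy, between the separate, relaxed molecules of the two sides. The series closes with a -50.6 kcal/mol reaction energy at ωB97M-V/def2-TZVP//B3LYP-D3(BJ)/def2-SVP in the gas phase, in electronic energy, between the separate, relaxed molecules of the two sides.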